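`[CH:3]#[N+:9][S-:7].c1ccc([C:1](c2ncco2)=[O:4])cc1`

Start with the carbonyl carbon, C1. It carries a phenyl group and an oxazole ring, attached through the ring carbon that stands between the ring nitrogen and the ring oxygen, and its double bond runs to O4. On the other partner, C3 bears a single hydrogen and is joined to N9, and N9 is joined to S7. You see a formal plus charge on N9 and a formal minus charge on S7. Here is the step as drawn: `[CH:3]#[N+:9][S-:7].c1ccc([C:1](c2ncco2)=[O:4])cc1>>c1ccc([C@@:1]2(c3ncco3)[CH:3]=[N:9][S:7][O:4]2)cc1`.

What can you read off that? Two new bonds form, C3-C1 and S7-O4. C1-O4 drops to a single bond. C3-N9 is drawn as a triple bond in the reactant and as a double bond in the product. The product holds a five-membered ring of two carbons, a nitrogen, a sulfur and an oxygen, and it carries formal charges nowhere. C1 ends up bonded to four different groups: the phenyl group, the oxazole ring, C3 and O4.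

As drawn, from left to right, this step is a 1,3-dipolar cycloaddition of a nitrile sulfide to a carbonyl group. This way round is computed here as a rival to the other one; whether partners of these two kinds take it in an experiment is not said here.

Now for what the drawing leaves open. How high is the barrier for this step, what is its reaction energy, and how far do those numbers differ from one level to another? The saddle point and the minima on both sides were optimised at B3LYP-D3(BJ)/def2-SVP, and each other level you meet now is a single point on those structures. What follows is electronic energy at B3LYP-D3(BJ)/def2-SVP in the gas phase wherever nothing else is named, with each barrier counted from the separated molecules.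

What does the geometry's own level give? The calculation gives a 13.9 kcal/mol barrier in electronic energy above the separated molecules at B3LYP-D3(BJ)/def2-SVP in the gas phase. For the step from end to end, it finds a -10.3 kcal/mol reaction energy in electronic energy between the separate, relaxed molecules of the two sides at B3LYP-D3(BJ)/def2-SVP in the gas phase.

Next, take B3LYP/def2-SVP, which has the same basis set and leaves out the dispersion term. What appears there? You get a 21.5 kcal/mol barrier in electronic energy above the separated molecules at B3LYP/def2-SVP//B3LYP-D3(BJ)/def2-SVP in the gas phase. The two ends of the step come out with a -2.7 kcal/mol reaction energy in electronic energy between the separate, relaxed molecules of the two sides at B3LYP/def2-SVP//B3LYP-D3(BJ)/def2-SVP in the gas phase. And what does the dispersion term do to the barrier? At B3LYP-D3(BJ)/def2-SVP, in electronic energy, the D3(BJ) dispersion term lowers the barrier, counted from the separated molecules, by 7.6 kcal/mol.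

The third level differs in both functional and basis set. What does its single point yield? Here you find a 17.6 kcal/mol barrier in electronic energy above the separated molecules at M06-2X/6-31G(d)//B3LYP-D3(BJ)/def2-SVP in the gas phase. Between the two ends of the step stands a -17.1 kcal/mol reaction energy in electronic energy between the separate, relaxed molecules of the two sides at M06-2X/6-31G(d)//B3LYP-D3(BJ)/def2-SVP in the gas phase. How far does that barrier lie from the one at the geometry's own level? Set against B3LYP-D3(BJ)/def2-SVP, M06-2X/6-31G(d)//B3LYP-D3(BJ)/def2-SVP raises the barrier, counted from the separated molecules, by 3.7 kcal/mol, both in electronic energy in the gas phase.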